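At the reactant end of the path nothing has moved yet, and what a chemist sees on the page is one open-chain molecule going over to one ring: `COC/[C:4](=[N:9]\C)[N:3]=[N+:5]=[N-:1]>>COC[c:4]1[n:9](C)[n:1][n:5][n:3]1`. As drawn, from left to right, this step is an azide-tetrazole ring closure.

Take the left side, `C/[N:9]=[C:4](\COC)[N:3]=[N+:5]=[N-:1]`, atom by atom, as a starting material is read. C4 is the hub. It carries the methoxymethyl group through that group's methylene carbon, a double bond to N9 and a single bond to N3. There is no hydrogen on C4, and the ether oxygen stands one carbon away from it. N9 carries a methyl group and has no other substituent. From N3 the azide group runs on: N3 is double-bonded to N5, and N5 is double-bonded to N1. The formal charges sit in that group, plus on N5 and minus on N1. N1 is the chain end, bonded to N5 alone. Neither N3, N5 nor N1 bears any group.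

Now follow the chain N9, C4, N3, N5, N1. Its two ends are N9 and N1, and joining them closes the ring. The one bond that forms is N9-N1. No bond breaks, and no atom leaves or arrives, so the formula stays as it was. The rest is a reshuffling of bonds along the chain. C4-N3, drawn single on the left, gains double-bond character. N9-C4, drawn double on the left, drops to a single bond, and so does N3-N5. N5-N1 stays a bond between the same two atoms, and its order goes down in the computed bond orders.

The right side, `COC[c:4]1[n:3][n:5][n:1][n:9]1C`, is a five-membered ring of one carbon and four nitrogens, drawn with no formal charges. The methoxymethyl group stays on C4 and the methyl group stays on N9, so the two substituents now sit on neighbouring ring atoms. N9 ends up bonded to C4, N1 and its methyl carbon, and N1 ends up with N5 and N9 as its neighbours.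

A bond's progress is the share made of its change in Wiberg bond order from end to end of the path; the energies, electronic, in the gas phase, at B3LYP-D3(BJ)/def2-SVP, count from the minimum at the reactant end of the path. The barrier comes to 12.8 kcal/mol, the reaction energy to -18.3 kcal/mol. The saddle point in numbers: N9-N1 2.20 Å (bond order 0.32). There the forming bond has come 23% of its way; in its class, 382 steps computed alike, the median is 36% and eight of ten lie between 23% and 39%: this step lies at the lower edge of that span, within a point of its end. Of these steps the half with a reaction energy of +0.9 kcal/mol or under has its saddle points at a median of 25%, the other half at 38%: in this class the bonds have come less far at the saddle points of the steps with the lower reaction energies; this step is of the half with the lower reaction energies. Beside two other classes computed alike, from the most downhill on, each with its median reaction energy and the median of how far the bonds have come at its saddle points: a 1,3-dipolar cycloaddition of an azomethine ylide to an alkene, 258 steps: -43.0 kcal/mol, 27%; a [2+2] cycloaddition of a ketene with a carbonyl compound to a beta-lactone, 342 steps: -30.7 kcal/mol, 34%; this step's class, 382 steps: +0.9 kcal/mol, 36%. On a next step of this step's class allow for 13 points to either side of the class's median: eight of ten or more of its steps lie within that; less far the lower that next step's reaction energy. At the more reliable ωB97M-V/def2-TZVP the median reaction energy for this step's class would be about -5 kcal/mol in place of +0.9 kcal/mol, so over half of the steps counted for it are downhill, not uphill.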